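`C/[CH:5]=[CH:6]/[CH:2]=[CH:1]\[C:7](C(F)(F)F)=[C:8]=O`

The bonds come first: C8-C5 has to form in `C/[CH:5]=[CH:6]/[CH:2]=[CH:1]\[C:7](C(F)(F)F)=[C:8]=O>>C[C@H:5]1[CH:6]=[CH:2][CH:1]=[C:7](C(F)(F)F)[C:8]1=O`. C7-C1 and C2-C6 each rise to a double bond, while C8-C7, C1-C2 and C6-C5 each drop to a single bond. C5 keeps its methyl group, C7 keeps its trifluoromethyl group, and C8 keeps its oxygen as a carbonyl group. The new ring holds six carbon atoms. The step drawn here, read from left to right, is a six-electron ring closure of a dienylketene to a cyclohexa-2,4-dienone.

How high is the barrier to this step, and what does that one number stand for? A saddle point has one geometry, yet its height can be quoted in several kinds of energy and at several levels. Unless something else is named, an energy here is an electronic energy at ωB97M-V/def2-TZVP on geometries from B3LYP-D3(BJ)/def2-SVP in the gas phase, and a barrier is counted from the reactant at its lowest located minimum. Under that convention, the calculation finds a barrier of 11.9 kcal/mol in electronic energy above the reactant at its lowest located minimum at ωB97M-V/def2-TZVP//B3LYP-D3(BJ)/def2-SVP in the gas phase.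

What happens to that height once the vibrations enter? The first vibrational correction gives a barrier of 11.7 kcal/mol in electronic energy with zero-point energy above the reactant at its lowest located minimum at ωB97M-V/def2-TZVP//B3LYP-D3(BJ)/def2-SVP in the gas phase. For the thermal correction, the step shows a barrier of 10.9 kcal/mol in enthalpy above the reactant at its lowest located minimum at ωB97M-V/def2-TZVP//B3LYP-D3(BJ)/def2-SVP in the gas phase. The harmonic treatment of the vibrations then yields a barrier of 13.2 kcal/mol in free energy (harmonic, 1 atm) above the reactant at its lowest located minimum at ωB97M-V/def2-TZVP//B3LYP-D3(BJ)/def2-SVP in the gas phase.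

How much hangs on the softest vibrations? The treatment of low modes after Grimme places the entropy of each vibration between that of a harmonic oscillator and that of a free rotor, the softer vibration standing closer to the rotor, while zero-point energy and enthalpy stay harmonic. This treatment gives a barrier of 12.8 kcal/mol in free energy (low modes after Grimme, 1 atm) above the reactant at its lowest located minimum at ωB97M-V/def2-TZVP//B3LYP-D3(BJ)/def2-SVP in the gas phase.

And what of the standard state? Changing it gives a barrier of 13.2 kcal/mol in free energy (harmonic, 1 M) above the reactant at its lowest located minimum at ωB97M-V/def2-TZVP//B3LYP-D3(BJ)/def2-SVP in the gas phase. The same change under the low-mode treatment gives a barrier of 12.8 kcal/mol in free energy (low modes after Grimme, 1 M) above the reactant at its lowest located minimum at ωB97M-V/def2-TZVP//B3LYP-D3(BJ)/def2-SVP in the gas phase.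

What remains if the geometries stay and the method changes? On the geometries optimised at B3LYP-D3(BJ)/def2-SVP, the saddle point's and those of the minima on both sides, the barrier in electronic energy above the reactant at its lowest located minimum in the gas phase comes to 8.7 kcal/mol at B3LYP-D3(BJ)/def2-SVP, 10.2 kcal/mol at B3LYP-D3(BJ)/def2-TZVP, 12.3 kcal/mol at M06-2X/def2-TZVP, 8.9 kcal/mol at PBE0-D3(BJ)/def2-TZVP and 11.9 kcal/mol at ωB97M-V/def2-TZVP. Set against the level of the geometries, going from B3LYP-D3(BJ)/def2-SVP to B3LYP-D3(BJ)/def2-TZVP//B3LYP-D3(BJ)/def2-SVP, in electronic energy in the gas phase, raises the barrier, counted from the reactant at its lowest located minimum, by 1.5 kcal/mol. In the same comparison, going from B3LYP-D3(BJ)/def2-SVP to M06-2X/def2-TZVP//B3LYP-D3(BJ)/def2-SVP, in electronic energy in the gas phase, raises the barrier, counted from the reactant at its lowest located minimum, by 3.6 kcal/mol. Finally, going from B3LYP-D3(BJ)/def2-SVP to PBE0-D3(BJ)/def2-TZVP//B3LYP-D3(BJ)/def2-SVP, in electronic energy in the gas phase, moves the barrier, counted from the reactant at its lowest located minimum, by 0.2 kcal/mol, which counts as about the same.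

Where does the step lead, once past the saddle point? The path shows a reaction energy of -27.7 kcal/mol in electronic energy between the minima at the two ends of the path at B3LYP-D3(BJ)/def2-SVP in the gas phase. The step ends on a reaction energy of -27.6 kcal/mol in electronic energy between the minima at the two ends of the path at ωB97M-V/def2-TZVP//B3LYP-D3(BJ)/def2-SVP in the gas phase.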